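A: How high is the barrier for this step?

B: Read the drawing first: `CN([C@@H]1C[C:3](=[O:6])c2ccccc21)[C@H]1CCCc2ccccc21.[RuH:5]<-1<-2<-3<-4<-5<-6(<-[c]7(C)[cH]1[cH]5[c]4(C(C)C)[cH]2[cH]37)[O]CC[NH:1]6C>>CN([C@@H]1C[C@@H:3]([OH:6])c2ccccc21)[C@H]1CCCc2ccccc21.[Ru:5]<-1<-2<-3<-4<-56([N:1](C)CC[O]6)<-[cH]6[cH]5[c]4(C(C)C)[cH]3[cH]2[c]61C`.

A: What sits on the metal?

B: The ligands on Ru5 at the start include cymene and an amino alkoxide. H5 sits on Ru5, and H1 sits on N1, the amine nitrogen of the chelate. The partner is an indanone with C3 as its carbonyl carbon and O6 as its carbonyl oxygen, and its ring also carries a tertiary amine with a methyl and a tetralinyl group.

A: And what does the step do?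

B: The change drawn is a transfer of two hydrogens, one from ruthenium and one from nitrogen, to a carbonyl group. In the drawing C3-H5 and O6-H1 form while Ru5-H5 and N1-H1 break. The origin of both geometries and energies is OrbMol v2, which is a neural network potential. At the start and at the end the two drawn molecules make up one complex.

A: What did the forecast say?

B: The forecaster had the drawing, the kind of step, the method and a note on the starting form, but no number. The forecaster reasoned that a saturated metal holding a hydridic H5 beside a protic H1 should hand H5 and H1 to the ketone in one concerted outer-sphere step through a cyclic path, with the carbonyl kept off the metal. It expected H5 to run ahead of H1, as C3 had to be attacked before O6 took up the proton fully. It judged that the alkoxide oxygen, a strong donor, enriched the hydride and eased the climb. The forecaster weighed against this the conjugation lost by the aryl ketone, some crowding from the amine substituent, and the lack of any surroundings to support a polar saddle point. It settled on a modest barrier and a slightly uphill step, reasoning that the strong new bonds to carbon and oxygen roughly offset the cost of the unsaturated metal fragment. It pictured an early saddle point, with C3-H5 still long and Ru5-H5 stretched only a little.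

A: And the calculation?

B: OrbMol v2 was fitted to ωB97M-V/def2-TZVPD, and a small network taught at that level on similar steps corrected its electronic energies. Electronic energies hold no zero-point energy, and a hydrogen moves in this step. Barriers count from the first minimum, as gas-phase electronic energy. The step requires a climb of 17.7 kcal/mol to the saddle point. One arrangement and conformer of the partners was followed, and a lower one may exist. On the barrier the forecaster said 9.0 kcal/mol, which is 8.7 kcal/mol too low. The step ends 4.8 kcal/mol above its start. For end minus start the guess stood at 1.0 kcal/mol, 3.8 kcal/mol too low. The profile also holds a barrier of 12.9 kcal/mol for the way back.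

A: What does the top look like?

B: The hydride still bridges metal and carbon at the saddle point, nearer to carbon, while the proton is on the move. At the top C3-H5 is 1.29 Å. The guess for C3-H5 at the saddle, 1.55 Å, ended up 0.26 Å too long. Ru5-H5 measures 1.87 Å at the top. The forecast of 1.72 Å for Ru5-H5 at the saddle lay 0.15 Å too short. N1-H1 is 1.08 Å at the top, and O6-H1 is 1.50 Å at the top. At the top O6-C3 measures 1.30 Å, and Ru5-N1 is 2.12 Å at the top. At the top the angle Ru5-H5-C3 comes to 150°, and the angle N1-H1-O6 measures 168° at the top.

A: And the two ends of the step?

B: No bond lengths are given for the start and the end, as too few were checked.

A: Does the path hold a stop along the way?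

B: A stop on the way, at an ion pair in which only the hydride has moved, is not ruled out by this method, and it would mean a second saddle point. Just this one step of the cycle was computed.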